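Notes to self on one saddle point and its several barriers.

Reading the drawing first. In the substrate, `C(Nc1nccn[c:6]1[Cl:2])c1cc(ccc1)NC(NC1CCCC1)=O`, Cl2 sits on C6. One neighbour of C6 is a ring nitrogen, and the other is a ring carbon bearing a secondary amine nitrogen. That amine nitrogen carries a methylene group linked to a benzene ring, and the benzene ring bears a urea group with a cyclopentyl end. The dimethylamine, `C[NH:9]C`, has N9 with two methyl groups and one hydrogen.

The whole step as drawn: `c1c(NC(=O)NC2CCCC2)cccc1CNc1[c:6](nccn1)[Cl:2].C[NH:9]C>>c1nc([c:6]([NH+:9](C)C)nc1)NCc1cc(ccc1)NC(=O)NC1CCCC1.[Cl-:2]`. On the right, N9 carries a formal positive charge and keeps its hydrogen, and chloride stands alone. C6-N9 forms and C6-Cl2 breaks.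

In kind, the step is an attack by a neutral amine on a heteroaryl carbon that carries chlorine.

What is open: how large is the barrier, what does the kind of energy do to that number, and what does the choice of zero do to it?

Convention for these notes: the zero is the isolated molecules, with gas-phase electronic energy, if nothing else is said. The energies and structures were taken from a neural network potential named OrbMol v2.

Bare number: the saddle point carries a barrier of 16.1 kcal/mol in electronic energy above the separated molecules. The path was traced from a single starting conformer.

Now the kind of energy. On the scale of free energy (low modes treated after Grimme, at 298 K and 1 atm), the barrier from the separated molecules lies 14.7 kcal/mol higher than in electronic energy. The saddle point then stands at a barrier of 30.8 kcal/mol in free energy above the isolated molecules. Note on that treatment of low modes: each vibration gets an entropy between that of a harmonic oscillator and that of a free rotor, the softer vibrations lying nearer the rotor, while zero-point energy and enthalpy stay harmonic.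

Next, where does the count begin? Two partners offer two zeros: the molecules apart, or the two held together as one minimum. The electronic barrier is 10.8 kcal/mol higher from the partners' complex than from the isolated molecules. This same saddle point carries a barrier of 26.9 kcal/mol in electronic energy above the two partners' complex. In free energy, it carries a barrier of 27.6 kcal/mol in free energy above the two partners' complex.

The step has a reaction energy of -12.9 kcal/mol in electronic energy from the first minimum to the last, the products lying together as an ion pair (from the complex, not from the isolated molecules). The potential imitates ωB97M-V/def2-TZVPD. To agree with DFT on like steps, the energy of the saddle point was lowered by three tenths of a kcal/mol.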